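The forecaster could see the structures and the bonds that change, and it could see no number of the calculation. The step as drawn is `Oc1c(O)[c:9]([cH:4][c:5]2c1c(cc(o2)-c1ccc(Nc2ccc(cc2)F)cc1)=O)[O:10][C:2](C)(C)[CH:3]=[CH2:8]>>[CH:3](=[C:2](C)C)[CH2:8][C@H:4]1[c:5]2c(c(=O)cc(o2)-c2ccc(Nc3ccc(cc3)F)cc2)C(O)=C(O)[C:9]1=[O:10]`. As drawn, the step is a Claisen rearrangement of an allyl aryl ether. In the reactant, the ring carbon C9 carries O10, and O10 is bonded to C2. C2 bears two methyl groups and is joined to C3, and C3 is double-bonded to the terminal methylene carbon C8. The ring carbon C4 bears a hydrogen and stands between C9 and C5. C5 is bonded to the oxygen of the neighbouring ring. C8-C4 forms and C2-O10 breaks. O10-C9 rises to a double bond, and so does C3-C2. C8-C3 turns into a single bond, and C9-C4 and C4-C5 each drop to a single bond too. In the product, C4 is a tetrahedral carbon that carries a hydrogen and the chain through C8.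

The forecaster reasoned that the two methyl groups on C2 would weaken the breaking bond and stabilise positive charge there. It reasoned that the unsubstituted C8 could approach C4 easily. The forecaster pictured a dissociative transition state with both partial bonds long. It expected the forming C8-C4 bond to be slightly longer there than the breaking C2-O10 bond. The forecaster thought that the neighbouring hydroxyl group and the ring oxygen on C5 would make the ring electron-rich. It expected C4 to be a good nucleophilic site, and it expected the aryloxy group to be a good leaving partner. The forecaster reasoned that the gem-dimethyl substitution and the electron-rich ring should bring the barrier down from that of a plain allyl aryl ether.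

Both energies and geometries were obtained with OrbMol v2 (a neural network potential). The measure is gas-phase electronic energy, from the path's first minimum. The balance of the step is a 0.3 kcal/mol reaction energy, between the path's two minima. For the saddle point the computation returns a 28.3 kcal/mol barrier. The blind forecast of 29.0 kcal/mol for the barrier proved 0.7 kcal/mol too high. The path was traced from a single starting conformer.

Now the bonds. Wiberg bond orders come from GFN2-xTB. The two bonds drawn as forming and breaking show a bond order of 0.29 for C8-C4 at the saddle point and a bond order of 0.26 for C2-O10. The ring bonds around C4 show a bond order of 1.20 for C9-C4 and a bond order of 1.26 for C4-C5. The link from the ring to O10 shows a bond order of 1.42 for O10-C9. The allyl chain shows a bond order of 1.38 for C3-C2 and a bond order of 1.53 for C8-C3.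

The computed structures have a C2-O10 distance of 1.46 Å at the path's reactant end and C2-O10 measuring 2.15 Å in the transition structure. The guess of 2.40 Å for C2-O10 lay 0.25 Å too long. For the new carbon-carbon bond, the optimised geometries carry C8-C4 measuring 1.57 Å in the path's last minimum and C8-C4 measuring 2.25 Å in the transition state. The forecast of 2.50 Å for C8-C4 ended up 0.25 Å too long. The potential stands in for ωB97M-V in def2-TZVPD. A shift fitted to DFT on steps of this kind lowered the energy of the saddle point by three tenths of a kcal/mol.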